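Let us start with the bonds that have to be made and broken in this reaction: `C[C:3]1=[C:7](Oc2ccccc2)[CH2:2][S:4](=O)(=O)[CH2:8]1>>C[C:3]([C:7](Oc1ccccc1)=[CH2:2])=[CH2:8].O=[S:4]=O`. What has to go? C2-S4 breaks, and C8-S4 breaks as well. That makes two bonds that break, and both of them end at the sulfur atom S4. What has to be made? Look at the carbon chain on the right of the arrow: C2-C7 rises to a double bond, C3-C8 rises to a double bond, and C7-C3 drops to a single bond. You will see that no pair of atoms gains a bond it lacked on the left. The chain of C2, C7, C3 and C8 is already there in the reactant, and only its bond orders change.

Now put names to the molecules. On the left you have `CC1=C(Oc2ccccc2)CS(=O)(=O)C1`, a five-membered ring of four carbons and one sulfur. On the right stand the diene `C=C(C)C(=C)Oc1ccccc1` and sulfur dioxide, `O=S=O`. As drawn, from left to right, this step is a cheletropic loss of sulfur dioxide from a 3-sulfolene to a diene.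

What does this step carry at its reacting atoms? Begin at the sulfur. S4 bears two oxygens, each drawn with a double bond, and they stay on it and leave with it in the small molecule. Next, take the two carbons bound to S4. C2 and C8 are both methylene carbons, each with two hydrogens, and each is joined to S4 and to one other ring carbon. Are these two ends of the ring alike, then? In their own hydrogens, yes; in their neighbours, no. C2 stands next to C7, and C7 bears a phenoxy group through its oxygen. C8 stands next to C3, and C3 bears a methyl group. The ring double bond between C3 and C7 thus has one substituent on each of its carbons, and the two ends differ as drawn. Both groups stay where they are: in the diene the phenoxy group is still on C7 and the methyl group still on C3, while C2 and C8 are now the two methylene ends. None of the bonds of the phenyl ring changes.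

So two bonds at one sulfur have to go. How far have they come at the saddle point, and where does this step stand among the others of its class?

Energies are electronic, at B3LYP-D3(BJ)/def2-SVP in the gas phase, counted from the minimum at the reactant end of the path; how far a bond has come means the share made of its change in Wiberg bond order between the path's two ends. 19.5 kcal/mol up to the saddle point, -0.8 kcal/mol from end to end of the path. At the saddle point C2-S4 measures 2.08 Å (bond order 0.51) and C8-S4 measures 2.41 Å (bond order 0.31). The 408 steps of its class, computed alike, have a median of 54% for how far the two breaking bonds have come at the saddle point, and eight of ten lie between 50% and 58%; here it is 47% on the mean: this step lies under the lower end of that span. Of these steps the half with a reaction energy of +1.1 kcal/mol or under has its saddle points at a median of 54%, the other half at 55%: within a point of each other: in this class the two halves do not part; this step is of the half with the lower reaction energies. Three classes computed alike, in the order of their median reaction energies, each with that median and with the median of how far the bonds have come at its saddle points: a 1,3-dipolar cycloaddition of an azomethine imine to an alkene, 120 steps: -37.5 kcal/mol, 31%; a 1,3-dipolar cycloaddition of an azide to an alkene, 434 steps: -21.0 kcal/mol, 35%; this step's class, 408 steps: +1.1 kcal/mol, 54%. On a next step of this step's class allow for 4 points to either side of the class's median: eight of ten or more of its steps lie within that. This step's barrier is better taken from ωB97M-V/def2-TZVP, which on the same geometries gives 33.9 kcal/mol. For steps of this kind ωB97M-V/def2-TZVP puts the reaction energy about 13 kcal/mol higher than B3LYP-D3(BJ)/def2-SVP does, which would make it about +12 kcal/mol for this step. In electronic energy the step is therefore uphill, not downhill. At ωB97M-V/def2-TZVP the median reaction energy for this step's class would be about +14 kcal/mol in place of +1.1 kcal/mol.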